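`COC(=O)O[C:6]1=[C:7](C)[CH2:8]S[CH2:3]1>>COC(=O)O[c:6]1[c:7](C)[cH:8]s[cH:3]1.[H][H]`

`COC(=O)C[C:6]1=[C:7](C)[CH2:8]S[CH2:3]1>>COC(=O)C[c:6]1[c:7](C)[cH:8]s[cH:3]1.[H][H]`

Each of the two reactions drawn here, read from left to right, is a loss of dihydrogen from a five-membered ring (a 1,4-elimination across the ring).

The two reactants differ at one position: C6 carries a methoxycarbonyloxy group, bound through oxygen, in the methoxycarbonyloxy member and a (methoxycarbonyl)methyl group, bound through its methylene carbon, in the (methoxycarbonyl)methyl member. Each reactant is a five-membered ring of four carbons and one sulfur atom, a dihydrothiophene with one carbon-carbon double bond in the ring. The sulfur atom is bonded to C8 and C3, C8 to C7, C3 to C6, and C7 to C6 by the double bond. C7 bears a methyl group; C8 and C3 are methylene carbons, with H8 on C8 and H3 on C3. In both members, H8-C8 and C3-H3 break and H8-H3 forms. Within the ring, C8-C7 and C6-C3 rise to double bonds and C7-C6 drops to a single bond. C6, the seat of the changed group, gains or loses no atom; it is bonded directly to C3, one of the two carbons that lose a hydrogen, and it stands two bonds from C8, through C7. The products of each member are dihydrogen and a thiophene bearing the methyl group on C7 and the member's group on C6.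

At 1.0 kcal/mol or less a gap counts as too close to call; either member's barrier starts from the reactant at its lowest located minimum; both kinds of energy rest on the geometries computed at B3LYP-D3(BJ)/def2-SVP, and the harmonic frequencies are computed there too; every barrier below is computed at B3LYP-D3(BJ)/def2-SVP in the gas phase; 298.15 K and 1 atm, ideal gas, are the conditions of the free energies. The methoxycarbonyloxy member's barrier stands at 61.9 kcal/mol and the (methoxycarbonyl)methyl member's at 61.0 kcal/mol in electronic energy: 0.9 kcal/mol apart, and so too close to call. In free energy one finds a barrier of 57.6 kcal/mol for the methoxycarbonyloxy member and of 56.5 kcal/mol for the (methoxycarbonyl)methyl member; between the two lies a gap of 1.1 kcal/mol, the (methoxycarbonyl)methyl member being the lower. The methoxycarbonyloxy member's barrier moves by -4.3 kcal/mol from electronic energy to free energy, the (methoxycarbonyl)methyl member's by -4.5 kcal/mol; with its sign, as the (methoxycarbonyl)methyl member's barrier less the methoxycarbonyloxy member's, the gap reads -0.9 kcal/mol and then -1.1 kcal/mol: a move of 0.2 kcal/mol. Over 245 counted pairs, made of 213 reactions of this class, a barrier's move has a median size of 4.0 kcal/mol, a gap's move one of 0.3 kcal/mol, and eight of ten gaps move by no more than 0.6 kcal/mol; where the gap is called in electronic energy, in 72 pairs, the order holds in free energy in 52, turns in none and is too close to call in 20; this pair is among those counted. Turning to a further pair of the class, what the gap is in electronic energy serves as the estimate in free energy, and eight of ten stay within 0.6 kcal/mol of that; a single barrier is another matter: its median move, 4.0 kcal/mol, is at least twice the gap's, 0.3 kcal/mol; how true the harmonic treatment is lies outside these numbers. Worked on this pair: a move of 0.2 kcal/mol, within the allowance of 0.6 kcal/mol; the order of the two is too close to call in electronic energy and called in free energy, with the (methoxycarbonyl)methyl member the lower.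

How often such an estimate holds was counted on some computed cases of the class; for further cases it may hold less often.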